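Read from its structures, the case runs `COC/[CH:2]=[CH:5]/[CH:3]=[CH2:9].COC(=O)C[CH:6]=[O:7]>>COC[C@@H:2]1[CH:5]=[CH:3][CH2:9][C@@H:6](CC(=O)OC)[O:7]1`. C2 bears a methoxymethyl group, and C9 is a bare methylene end of the diene chain, with C5 and C3 as its inner carbons. C6 is the aldehyde carbon, O7 is its oxygen, and a methylene joins C6 to the ester group.

The step drawn here, read from left to right, is a hetero-Diels-Alder reaction of a diene with a heterodienophile.

Two bonds form, C9-C6 and C2-O7. C6-O7 drops to a single bond, C9-C3 and C5-C2 drop to single bonds, and C3-C5 rises to a double bond. The product ring holds six atoms: C2, C5, C3, C9, C6 and O7. The saddle point on this path is exo, and its reacting atoms form a ring of six.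

How high should the climb be? The forecaster thought that the carbonyl pi bond was strong and poorly matched in orbital energy with a weakly donating diene. It expected a barrier above that of an all-carbon counterpart, and it thought the ester group and the methoxymethyl group would trim that only slightly. For the overall energy, the forecaster reasoned that trading two pi bonds for two new single bonds would release energy, though less than a carbocyclic counterpart would.

The setting, unless another is named: electronic energy, ωB97M-V/def2-TZVP//B3LYP-D3(BJ)/def2-SVP, the gas phase, with a barrier measured from the separated molecules. The calculation finds a 20.9 kcal/mol barrier above the separated molecules, in electronic energy at ωB97M-V/def2-TZVP//B3LYP-D3(BJ)/def2-SVP in the gas phase. The blind forecast of 28.0 kcal/mol for the barrier in electronic energy above the separated molecules at ωB97M-V/def2-TZVP//B3LYP-D3(BJ)/def2-SVP in the gas phase lies 7.1 kcal/mol over the calculated value.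

The separated molecules are one starting point for the count. The two partners can also meet in a complex ahead of the saddle point, and that minimum gives the count a second start. From it the climb comes to a 24.6 kcal/mol barrier above the complex of the two partners, in electronic energy at ωB97M-V/def2-TZVP//B3LYP-D3(BJ)/def2-SVP in the gas phase. Counted from the complex of the two partners the barrier in electronic energy at B3LYP-D3(BJ)/def2-SVP in the gas phase is 8.7 kcal/mol higher than counted from the separated molecules. One caution: in a basis of this size each partner borrows the other's basis functions once the two are close, which lowers the complex and the transition state by a few kcal/mol against the separated molecules (basis-set superposition).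

The geometries can then be kept while the energy is evaluated anew. On the geometries optimised at B3LYP-D3(BJ)/def2-SVP, the saddle point's and those of the minima on both sides, the barrier in electronic energy above the separated molecules in the gas phase comes to 12.3 kcal/mol at B3LYP-D3(BJ)/def2-SVP, 16.0 kcal/mol at M06-2X/6-31G(d), 17.4 kcal/mol at PBE0-D3(BJ)/def2-TZVP, 16.7 kcal/mol at ωB97X-D/def2-SVP and 20.9 kcal/mol at ωB97M-V/def2-TZVP. In the form of a shift, set against B3LYP-D3(BJ)/def2-SVP, M06-2X/6-31G(d)//B3LYP-D3(BJ)/def2-SVP raises the barrier, counted from the separated molecules, by 3.7 kcal/mol; both barriers are in electronic energy in the gas phase. Likewise, set against B3LYP-D3(BJ)/def2-SVP, PBE0-D3(BJ)/def2-TZVP//B3LYP-D3(BJ)/def2-SVP raises the barrier, counted from the separated molecules, by 5.1 kcal/mol; both barriers are in electronic energy in the gas phase. In the same way, set against B3LYP-D3(BJ)/def2-SVP, ωB97X-D/def2-SVP//B3LYP-D3(BJ)/def2-SVP raises the barrier, counted from the separated molecules, by 4.4 kcal/mol; both barriers are in electronic energy in the gas phase.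

Solvent comes last, and each of the two solvents is treated by two continuum models. The barrier, counted from the separated molecules, rises by 1.9 kcal/mol on the way from the gas phase into a conductor-like polarizable continuum model of toluene, at B3LYP-D3(BJ)/def2-SVP, in electronic energy. With the second model, the barrier, counted from the separated molecules, rises by 2.1 kcal/mol on the way from the gas phase into the SMD (solvation model based on density) continuum model of toluene, at B3LYP-D3(BJ)/def2-SVP, in electronic energy. For the other solvent, the barrier, counted from the separated molecules, rises by 3.3 kcal/mol on the way from the gas phase into a conductor-like polarizable continuum model of acetonitrile, at B3LYP-D3(BJ)/def2-SVP, in electronic energy. Its second model gives the companion result: the barrier, counted from the separated molecules, rises by 3.3 kcal/mol on the way from the gas phase into the SMD (solvation model based on density) continuum model of acetonitrile, at B3LYP-D3(BJ)/def2-SVP, in electronic energy.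

Where does the step lead? The path ends with a -22.2 kcal/mol reaction energy between the minima at the two ends of the path, in electronic energy at ωB97M-V/def2-TZVP//B3LYP-D3(BJ)/def2-SVP in the gas phase. The geometry's optimisation gives a -18.3 kcal/mol reaction energy between the minima at the two ends of the path, in electronic energy at B3LYP-D3(BJ)/def2-SVP in the gas phase. The two sides show a -29.6 kcal/mol reaction energy between the separate, relaxed molecules of the two sides, in electronic energy at ωB97M-V/def2-TZVP//B3LYP-D3(BJ)/def2-SVP in the gas phase. The blind forecast of -19.0 kcal/mol for the reaction energy in electronic energy between the separate, relaxed molecules of the two sides at ωB97M-V/def2-TZVP//B3LYP-D3(BJ)/def2-SVP in the gas phase lies 10.6 kcal/mol over the calculated value.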